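The first thought on seeing the structures is where the new bonds must go: `CO[c:1]1[cH:6][cH:2]o[cH:8]1.C/[N:5]=[CH:9]/C1CC1>>CO[C:1]1=[CH:6][C@@H:2]2O[C@H:8]1[N:5](C)[C@@H:9]2C1CC1`. The step drawn here, read from left to right, is a hetero-Diels-Alder reaction of a diene with a heterodienophile. Of the two molecules, partner A is `CO[c:1]1[cH:6][cH:2]o[cH:8]1`, which bears C1, C2, C6 and C8, and partner B is `C/[N:5]=[CH:9]/C1CC1`, which bears N5 and C9. C2 and C8 are the two carbons next to the ring oxygen, and C1, which carries the methoxy group, is bonded to C8. Two bonds form, C2-C9 and C8-N5. In the product C6-C1 rises to a double bond, and C2-C6, C1-C8 and C9-N5 each drop to a single bond.

The forecaster reasoned that the methoxy group on C1 would push electron density toward C8. It reasoned that C8 would be the most nucleophilic end of partner A. The forecaster judged that C9 would be the electrophilic end of the carbon-nitrogen double bond and that N5 would be the nucleophilic end. The forecaster concluded that C8-N5 would join two nucleophilic ends. It reasoned that this mismatch would rule out a strongly polarized path. The forecaster expected C2-C9 to be the shorter of the two new bonds at the transition state and C8-N5 to be the longer. The forecaster expected a central transition state. The forecaster argued that partner B would be a weak two-atom partner and that partner A would have to give up its ring delocalization. It reasoned that the mismatch and the cost of joining two molecules would add to the barrier in free energy.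

Now the calculation, and the energies first. For all that follows, the setting, unless another is named: free energy (low modes after Grimme, 1 M), ωB97M-V/def2-TZVP//B3LYP-D3(BJ)/def2-SVP, the gas phase, with a barrier measured from the separated molecules. The path runs in one stage. Bending partner A out of its relaxed form takes 27.5 kcal/mol of electronic energy to distort partner A into its transition-state shape at B3LYP-D3(BJ)/def2-SVP in the gas phase. Partner B in turn requires 21.0 kcal/mol of electronic energy to distort partner B into its transition-state shape at B3LYP-D3(BJ)/def2-SVP in the gas phase. Against these costs stands an electronic interaction energy of -19.9 kcal/mol between the two distorted partners at the transition state at B3LYP-D3(BJ)/def2-SVP in the gas phase. The balance can be written out: the 27.5 kcal/mol of electronic energy to distort partner A, the 21.0 kcal/mol of electronic energy to distort partner B and the electronic interaction energy of -19.9 kcal/mol between them add up to the barrier of 28.6 kcal/mol in electronic energy above the separated molecules at B3LYP-D3(BJ)/def2-SVP in the gas phase. For the frontier orbitals of the separate partners, the gap from the HOMO of partner B to the LUMO of partner A at B3LYP-D3(BJ)/def2-SVP, 7.0 eV, is larger than the gap from the HOMO of partner A to the LUMO of partner B at B3LYP-D3(BJ)/def2-SVP, 6.0 eV.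

The climb that decides the question of height comes to a barrier of 44.3 kcal/mol at ωB97M-V/def2-TZVP//B3LYP-D3(BJ)/def2-SVP in the gas phase, in free energy (low modes after Grimme, 1 M), above the separated molecules. The blind forecast of 31.0 kcal/mol for the barrier in free energy (low modes after Grimme, 1 M) above the separated molecules at ωB97M-V/def2-TZVP//B3LYP-D3(BJ)/def2-SVP in the gas phase came out 13.3 kcal/mol too low. The two sides of the step are separated by a reaction energy of 9.0 kcal/mol at ωB97M-V/def2-TZVP//B3LYP-D3(BJ)/def2-SVP in the gas phase, in free energy (low modes after Grimme, 1 M), between the separate, relaxed molecules of the two sides.

Geometry is the next question. The optimised saddle point has C2-C9 measuring 1.98 Å at the transition state. The forecast of 2.20 Å for C2-C9 came out 0.22 Å too long. The other new bond appears as C8-N5 measuring 2.08 Å. The forecast of 2.55 Å for C8-N5 came out 0.47 Å too long. The finished bonds appear as C2-C9 measuring 1.57 Å at the product end of the path and C8-N5 measuring 1.48 Å.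

What remains is how far the electrons have moved between the two ends of the path. Here the bond orders are of Wiberg's kind, in the IAO basis and the charges are IAO charges, at B3LYP-D3(BJ)/def2-SVP. The new bonds stand at C2-C9 with a bond order of 0.53 at the transition state and C8-N5 with a bond order of 0.42. Within the ring of partner A the calculation has C6-C1 with a bond order of 1.51, C2-C6 with a bond order of 1.22 and C1-C8 with a bond order of 1.21. Partner B keeps C9-N5 with a bond order of 1.36. Set against the two ends of the path, C2-C9 stands at 56% of its change in bond order, and C8-N5 stands at 43% of its change in bond order. Taking the pair, the two forming bonds have made 50% of their change in bond order on average, with a synchronicity of 0.87 at the transition state. The blind forecast that the transition state would be central holds: this is a central transition state.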